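What can be read off the drawings before any energy is asked for? In `[CH:7]#[N+:2][NH-:8]` the three reacting atoms stand in a row: C7 bears one hydrogen, N2 the formal positive charge, and N8 a hydrogen and the formal negative charge. In `CC(C)(C)/[CH:4]=[CH:3]/[N+](=O)[O-]` the tert-butyl group stands on C4 and the nitro group on C3. The product `CC(C)(C)[C@H:4]1[CH:7]=[N:2][NH:8][C@@H:3]1[N+](=O)[O-]` is a ring of five atoms. C7-C4 forms, and N8-C3 forms in the same step.

How high should the saddle point lie? The forecaster reasoned that the carbon end of the three-atom partner would be the nucleophilic end and that C4 would be the electrophilic site of the nitroalkene. It expected the tert-butyl group to add something to the barrier. The forecaster judged that the nitro group and the high energy of the three-atom partner would outweigh that. For the reaction energy it reasoned that two pi bonds would be traded for two sigma bonds and that an unstable partner would be consumed, so a strongly negative value was expected.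

Which barrier is meant has to be fixed before any value is quoted: unless something else is named, an energy here is an electronic energy at ωB97M-V/def2-TZVP on geometries from B3LYP-D3(BJ)/def2-SVP in the gas phase, and a barrier is counted from the separated molecules. On that footing the calculation finds a barrier in electronic energy above the separated molecules at ωB97M-V/def2-TZVP//B3LYP-D3(BJ)/def2-SVP in the gas phase that comes to 4.7 kcal/mol. The height of the saddle point: the blind forecast of 8.0 kcal/mol for the barrier in electronic energy above the separated molecules at ωB97M-V/def2-TZVP//B3LYP-D3(BJ)/def2-SVP in the gas phase came out 3.3 kcal/mol too high. For the energy set free the optimised structures yield a -71.3 kcal/mol reaction energy in electronic energy between the separate, relaxed molecules of the two sides at ωB97M-V/def2-TZVP//B3LYP-D3(BJ)/def2-SVP in the gas phase. The blind forecast of -58.0 kcal/mol for the reaction energy in electronic energy between the separate, relaxed molecules of the two sides at ωB97M-V/def2-TZVP//B3LYP-D3(BJ)/def2-SVP in the gas phase came out 13.3 kcal/mol too high.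

What does the same saddle point cost in the other kinds of energy? Vibrations enter with the zero-point term: going from electronic energy to electronic energy with zero-point energy at B3LYP-D3(BJ)/def2-SVP in the gas phase raises the barrier, counted from the separated molecules, by 1.4 kcal/mol. Next comes the thermal term, where going from electronic energy to enthalpy at B3LYP-D3(BJ)/def2-SVP in the gas phase moves the barrier, counted from the separated molecules, by 0.7 kcal/mol, which counts as about the same. With the free energy the computed result is a barrier in free energy (harmonic, 1 atm) above the separated molecules at ωB97M-V/def2-TZVP//B3LYP-D3(BJ)/def2-SVP in the gas phase that comes to 18.0 kcal/mol. How far can the softest vibrations be trusted as harmonic oscillators? The treatment after Grimme places each vibration's entropy between that of a harmonic oscillator and that of a free rotor, closer to the rotor the softer the vibration is, while zero-point energy and enthalpy stay harmonic. Treated in that way, the step shows a barrier in free energy (low modes after Grimme, 1 atm) above the separated molecules at ωB97M-V/def2-TZVP//B3LYP-D3(BJ)/def2-SVP in the gas phase that comes to 18.5 kcal/mol. What remains to be known is the standard state, and there the answer is a barrier in free energy (low modes after Grimme, 1 M) above the separated molecules at ωB97M-V/def2-TZVP//B3LYP-D3(BJ)/def2-SVP in the gas phase that comes to 16.6 kcal/mol.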